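`C[c:10]1[n:3][n:11][cH:1][n:6][n:9]1.C1CC1[CH:8]=[CH2:7]>>C[C@@:10]12[N:3]=[N:11][C@@H:1]([N:6]=[N:9]1)[CH2:7][C@H:8]2C1CC1`

`C[c:10]1[n:3][n:11][cH:1][n:6][n:9]1.CS[CH:8]=[CH2:7]>>CS[C@H:8]1[C@:10]2(C)[N:3]=[N:11][C@@H:1]([N:6]=[N:9]2)[CH2:7]1`

The pair shown is made of two reactions of a single class: each time, from left to right as drawn, a Diels-Alder reaction of an azine with an alkene or allene.

The single change between the two structures is the group on C8: a cyclopropyl ring in the cyclopropyl member, and a methylthio group, bound through its sulfur atom, in the methylthio member. On the left-hand side, both members hold two molecules. One is the same azine, a six-membered ring running C10, N3, N11, C1, N6, N9, with a methyl group on C10 and a hydrogen on C1. The other is the alkene, whose double bond joins C8 to the methylene end C7. On the right-hand side stands one molecule, in which C10 and C1 are linked by three bridges of two atoms each: N3-N11, N9-N6 and C8-C7. Two bonds form, C10-C8 and C1-C7, and neither stands on the left-hand side. C8-C7 drops to a single bond. Each of C10-N3, C10-N9, N11-C1 and N6-C1 drops to a single bond, and each of N3-N11 and N9-N6 rises to a double bond. The changed group sits directly on C8 on both sides: on the left-hand side on an alkene carbon, on the right-hand side on a bridge carbon bonded to C10 and C7.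

Right-hand side less left-hand side, taken between the separate, relaxed molecules of the two sides: that is either member's reaction energy; the reaction energies compared are electronic ones, from the single level B3LYP-D3(BJ)/def2-SVP; structures are not part of the comparison: reactants and products are the gas-phase ones in both media; lower means more negative or less positive, and a lower member is named only where the two differ by more than 1.0 kcal/mol. In the gas phase, -22.2 kcal/mol is computed as the reaction energy of the cyclopropyl member, -20.8 kcal/mol as that of the methylthio member: a difference of 1.4 kcal/mol, and the cyclopropyl member lies lower. Taken in a conductor-like polarizable continuum model of toluene, the reaction energy is -21.7 kcal/mol in the cyclopropyl member's case and -20.0 kcal/mol in the methylthio member's: the cyclopropyl member is lower in reaction energy by 1.7 kcal/mol. On paper, the methylthio member's reaction forwards and the cyclopropyl member's backwards add up to an exchange, whose energy is the methylthio member's reaction energy less the cyclopropyl member's. Between the gas phase and the conductor-like model of toluene the shifts in reaction energy are +0.5 kcal/mol for the cyclopropyl member, +0.8 kcal/mol for the methylthio member; the difference between the two changes by 0.3 kcal/mol, from +1.4 kcal/mol to +1.7 kcal/mol. In this class, where 319 pairs of 277 reactions are counted, a reaction energy shifts by 0.9 kcal/mol in the median, a difference by 0.4 kcal/mol (sizes only); eight in ten differences change by 0.7 kcal/mol at most; ranking is possible in the gas phase for 233 pairs: in the conductor-like model of toluene the ranking comes out the same in 217, opposite in none, too close to call in 16; this pair is one of the pairs counted for the class. Given a further pair from this class, take the difference in the conductor-like model of toluene to be its value in the gas phase: within 0.7 kcal/mol of that value eight times out of ten; the ranking is kept in 217 of 233 ranked pairs; single reaction energies are shifted at least twice as much, 0.9 kcal/mol against 0.4 kcal/mol in the median; the counts compare one setting with the other and give no verdict on the continuum model. Carried over unchanged, this pair's difference would be off by 0.3 kcal/mol, within the 0.7 kcal/mol allowed; the cyclopropyl member stays the lower member, in the gas phase and in the conductor-like model of toluene.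

How often such an estimate holds was counted on some computed cases of the class; for further cases it may hold less often.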